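The reactant `C[C:2](C)=[N:1]/[C:8](N)=[CH:9]/C` is a chain of four reacting atoms, C2, N1, C8 and C9. C2 carries two methyl groups and is drawn with a double bond to N1. N1 is joined by a single bond to C8, which bears an amino group and is drawn with a double bond to C9. C9 carries one methyl group and one hydrogen. In the product `C[C:2]1(C)[N:1]2[C:8]1(N)[CH:9]2C` the link between N1 and C8 is kept. C8-C2 forms and C9-N1 forms, while C2-N1 drops to a single bond and C8-C9 drops to a single bond. The drawn product therefore holds two three-membered rings that share the edge between N1 and C8, with the nitrogen at a bridgehead.

From the structures alone the forecaster reasoned that a conjugated chain would give up its conjugation for a very unfavourable bicyclic skeleton. It reasoned that closing two double bonds across their common single bond should also be electronically disfavoured, so the barrier was expected to lie above ordinary pericyclic values. The forecaster argued that the amino group would push electron density toward C9 and that C2 would act as the accepting carbon of the imine. The contact between C2 and C8 was therefore expected to develop first, with C9 expected to swing in toward N1 only afterwards. The forecaster pictured the two closures as clearly staggered, so that the path would run in two stages over a single saddle. The forecaster thought that a product so high in energy should pull the transition state toward itself, so that it would be late.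

Two conventions come before the numbers: the level is B3LYP-D3(BJ)/def2-SVP in the gas phase and the energies are given in electronic energy, unless something else is named; a barrier is counted from the minimum at the reactant end of the path. In addition, bond orders are Wiberg bond orders in the IAO basis.

The path is followed from the reactant end, and the things to look at are the two distances that have to close. On the way up, at 24% of the stretch of the path in which the bonds change the electronic energy at B3LYP-D3(BJ)/def2-SVP in the gas phase is 60.3 kcal/mol above the minimum at the reactant end of the path, with C8-C2 at 1.98 Å (bond order 0.24), C9-N1 at 2.35 Å (0.19). What to look at next is the top of the profile and how each of the two new contacts stands there. At the summit, at 53% of that stretch the energy is 69.6 kcal/mol, with C8-C2 at 1.61 Å (bond order 0.70), C9-N1 at 2.27 Å (0.45).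

How high is the climb as a whole? The profile has a 69.6 kcal/mol barrier in electronic energy above the minimum at the reactant end of the path at B3LYP-D3(BJ)/def2-SVP in the gas phase. A single-point energy on the same geometries gives a 68.6 kcal/mol barrier in electronic energy above the minimum at the reactant end of the path at ωB97M-V/def2-TZVP//B3LYP-D3(BJ)/def2-SVP in the gas phase. Against the first of these values, the blind forecast of 58.0 kcal/mol for the barrier in electronic energy above the minimum at the reactant end of the path at B3LYP-D3(BJ)/def2-SVP in the gas phase came out 11.6 kcal/mol too low.

Where along the bond changes does the saddle point lie? The blind forecast that the transition state would be late does not hold: judged by how far the bond changes have come, the transition state is central.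

Now the sequence of the two closures. The forecast that C8-C2 would change before C9-N1 along the path holds: along the path C8-C2 changes before C9-N1.

One question is left, the number of stages, and here the forecast that the path would run in two stages does not hold: the path runs in one stage.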